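The forecaster had the drawn structures, the list of bonds that change, the level and the medium, and not one number from the calculation. The structures are quickly read. On the diene side stands `[CH2:7]=[CH:6][C:8](=[CH2:5])C1CC1`, a butadiene with a cyclopropyl ring on C8; on the other side stands `C[N:1]=[O:2]`, a nitroso group with a methyl on nitrogen. To fix the names, partner A is `[CH2:7]=[CH:6][C:8](=[CH2:5])C1CC1`, which bears C5, C6, C7 and C8, and partner B is `C[N:1]=[O:2]`, which bears N1 and O2. In the product `C[N:1]1[CH2:7][CH:6]=[C:8](C2CC2)[CH2:5][O:2]1` the two methylene ends of the diene have been tied to the nitroso group: C7-N1 forms and C5-O2 forms, so a six-membered ring with nitrogen next to oxygen closes. Within the old diene, C6-C8 rises to a double bond, while C7-C6 drops to a single bond and C8-C5 drops to a single bond. N1-O2 drops to a single bond as well.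

From this the forecaster reasoned toward three things. It reasoned that nitrogen would be the more electrophilic end of the nitroso group and would interact more strongly with the diene. The bond at C7 was therefore expected to be the shorter of the two new contacts at the saddle point, and the bond from oxygen to C5 was expected to be considerably longer. The forecaster thought the cyclopropyl group would act as a donor into the diene and would ease the reaction. Its place next to C5 was expected to add to the reluctance of the carbon-oxygen bond to close. For the barrier, the forecaster argued that nitroso compounds should be very reactive toward dienes, so that the electronic climb should be low. It reasoned that joining two free molecules into one would cost translational and rotational freedom, and that this cost should supply the larger part of the free-energy barrier. With both new bonds expected to stand far from their final lengths, the forecaster concluded that the saddle point would come early on the path.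

Now to the calculation, beginning with geometry. The exo saddle point, in which the reacting atoms form a ring of six, has a C7-N1 distance of 1.99 Å at the transition state. On that distance, the forecast of 2.05 Å for C7-N1 is 0.06 Å longer than the calculated value and counts as a hit. The oxygen end of the same structure shows a C5-O2 distance of 2.21 Å. The forecast of 2.35 Å for C5-O2 is 0.14 Å longer than the calculated value and counts as a hit.

How far along are the new bonds by a measure other than length? A word on definitions is needed here: the charges are IAO charges and the bond orders are of Wiberg's kind, in the IAO basis, at B3LYP-D3(BJ)/def2-SVP. By that yardstick C7-N1 has covered 45% of the way to its product bond order at the transition state, and C5-O2 has covered 31% of the way to its product bond order. The calculation adds that on average the two forming bonds stand at 38% of their change in bond order. As to where the saddle point sits on the path, the blind forecast that the transition state would be early holds: this is an early transition state.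

What does it cost to reach this geometry? Splitting the electronic climb between the two molecules, the calculation finds that the electronic distortion energy of partner B at B3LYP-D3(BJ)/def2-SVP in the gas phase, 3.2 kcal/mol, is smaller than that of partner A, 22.0 kcal/mol. Against this stands an electronic interaction energy of -13.9 kcal/mol between the two distorted partners at the transition state at B3LYP-D3(BJ)/def2-SVP in the gas phase.

That leaves the height of the barrier, and here a convention has to be set: what follows is free energy (harmonic, 1 atm) at ωB97M-V/def2-TZVP on geometries from B3LYP-D3(BJ)/def2-SVP in the gas phase wherever nothing else is named, with each barrier counted from the separated molecules. The choice of method is worth a look for this number: the barrier in free energy (harmonic, 1 atm) above the separated molecules in the gas phase, always with the saddle point and the minima on both sides as optimised at B3LYP-D3(BJ)/def2-SVP, comes to 25.8 kcal/mol at B3LYP-D3(BJ)/def2-SVP, 25.4 kcal/mol at PBE0-D3(BJ)/def2-SVP, 28.3 kcal/mol at PBE0-D3(BJ)/def2-TZVP, 34.4 kcal/mol at ωB97X-D/6-311+G(d,p) and 36.2 kcal/mol at ωB97M-V/def2-TZVP. For the barrier itself, the blind forecast of 22.0 kcal/mol for the barrier in free energy (harmonic, 1 atm) above the separated molecules at ωB97M-V/def2-TZVP//B3LYP-D3(BJ)/def2-SVP in the gas phase lies 14.2 kcal/mol under the calculated value.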